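Which groups sit on the reacting atoms? The drawing shows them: `C[C:8](=O)[O:6]/[C:2](C)=[CH:9]\[C:7](c1cccc(C#N)c1)=[O:4]>>C[C:8](=O)[O:4]/[C:7](c1cccc(C#N)c1)=[CH:9]\[C:2](C)=[O:6]`. On the left, C8 carries a methyl group and a doubly bonded oxygen, and its third neighbour is O6. O6 sits on C2, which also bears a methyl group and stands in a double bond to C9. C9 is joined to C7, and C7 holds O4 as a carbonyl oxygen along with a benzene ring that has a cyano group on it. On the right, the chain of O6, C2, C9, C7 and O4 still links the two oxygens, but C8 now sits on O4. O4-C8 forms and O6-C8 breaks. In the drawing C2-O6 rises to a double bond and C7-C9 rises to a double bond, while O4-C7 drops to a single bond and C9-C2 drops to a single bond. The step drawn here, read from left to right, is a 1,5-shift of an acyl group between the two oxygens of an enol ester of a 1,3-dicarbonyl compound.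

The forecaster pictured a single transition state that carries the reactant directly to the product, and it reasoned that no intermediate would be needed. The forecaster reasoned that reactant and product should lie close in energy, so the transition state should be central. It reasoned that O4 would reach C8 before O6-C8 had lengthened much, so O4-C8 should run slightly ahead of O6-C8. The forecaster argued that the cyano group would make O4 a poorer nucleophile, and it expected that to raise the barrier.

Those are claims about C8, O4 and O6, and each can be put to the calculation. The level is B3LYP-D3(BJ)/def2-SVP in the gas phase and the energies are given in electronic energy, unless something else is named; a barrier is counted from the minimum at the reactant end of the path. By bond order is meant the Wiberg bond order in the IAO basis, by charge the IAO charge.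

What do O4-C8 and O6-C8 look like high on the climb? In the calculation, at 51% of the stretch of the path in which the bonds change the electronic energy at B3LYP-D3(BJ)/def2-SVP in the gas phase is 12.0 kcal/mol above the minimum at the reactant end of the path, with O4-C8 at 1.79 Å (bond order 0.42), O6-C8 at 1.72 Å (0.51). Where exactly is the saddle point on that stretch? The transition state lies at 53% of the stretch of the path in which the bonds change. The blind forecast that the transition state would be central holds: judged by how far the bond changes have come, the transition state is central.

What does it cost to bring C8 between O4 and O6? The calculation finds a barrier in electronic energy above the minimum at the reactant end of the path at B3LYP-D3(BJ)/def2-SVP in the gas phase that comes to 12.2 kcal/mol. Beside it stands a barrier in electronic energy above the minimum at the reactant end of the path at ωB97M-V/def2-TZVP//B3LYP-D3(BJ)/def2-SVP in the gas phase that comes to 13.9 kcal/mol. As for the height, the blind forecast of 30.0 kcal/mol for the barrier in electronic energy above the minimum at the reactant end of the path at B3LYP-D3(BJ)/def2-SVP in the gas phase was 17.8 kcal/mol too high.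

Do O6-C8 and O4-C8 change one after the other, or together? The blind forecast that O4-C8 would change before O6-C8 along the path does not hold: along the path O6-C8 and O4-C8 change together. How many stages does the path from O6 to O4 have? The forecast that the path would run in one stage holds: the path runs in one stage.

And what remains of O6-C8 at the far end of the stretch? Along the computed path, at 100% of the stretch of the path in which the bonds change the electronic energy at B3LYP-D3(BJ)/def2-SVP in the gas phase is 2.8 kcal/mol above the minimum at the reactant end of the path, with O4-C8 at 1.42 Å (bond order 0.89), O6-C8 at 2.38 Å (0.06). The point at 100% of that stretch is not the path's end: its energy stands 2.2 kcal/mol above the minimum at the product end of the path. The calculation gives a reaction energy of 0.6 kcal/mol in electronic energy between the minima at the two ends of the path at B3LYP-D3(BJ)/def2-SVP in the gas phase.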